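Start, class, with what all four paths share. They set out from one molecule, `C=CCOc1cccc(SC)c1`, an allyl ether of a benzene ring that also carries a methylthio group. Here it is with the labels of paths 1 and 2, `CSc1c[c:8]([O:13][CH2:2][CH:11]=[CH2:5])[cH:7][cH:9][cH:1]1`, and with those of paths 3 and 4, `CS[c:3]1[cH:1]cc[c:8]([O:13][CH2:2][CH:11]=[CH2:5])[cH:4]1`. Read the chain from the oxygen outward: O13 stands on ring carbon C8, C2 is the methylene end on O13, C11 is the middle carbon, and C5 is the terminal alkene carbon. What happens to this chain? In every path O13-C2 breaks and C5 forms a new bond to the ring. C8-O13 rises to a double bond, C2-C11 rises to a double bond, and C11-C5 drops to a single bond. So one bond forms and one breaks, and you have a Claisen rearrangement.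

Where do the paths part? At the ring carbon that receives C5. C8 has two ring neighbours bearing hydrogen. One is C4, which lies between C8 and C3, the carbon with the sulfur group. The other is C7, on the opposite side of C8. In paths 1 and 2, C7-C5 forms, and C7-C8 and C7-C9 drop to single bonds. The product is `[CH2:2]=[CH:11][CH2:5][C@H:7]1[CH:9]=[CH:1]C(SC)=C[C:8]1=[O:13]` in path 1 and `[CH2:2]=[CH:11][CH2:5][C@@H:7]1[CH:9]=[CH:1]C(SC)=C[C:8]1=[O:13]` in path 2, drawn with opposite handedness at C7. These are mirror images, and the hand drawn is arbitrary, since each of the two paths gives both. In paths 4 and 3, C4-C5 forms, and C4-C8 and C3-C4 drop to single bonds. Both are drawn to `C=CC[C@@H]1C(=O)C=CC=C1SC`.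

If the bonds match within each pair, what tells the two members apart? The shape. Six of the labelled atoms form a ring at the transition state, and that ring is a chair in paths 1 and 3 and a boat in paths 4 and 2. That leaves you with open questions. How far has each bond come at each transition state? What barrier does each of the four paths have?

Let us walk to each saddle point, and you need one convention for that: bond orders are Wiberg bond orders in the IAO basis, at B3LYP-D3(BJ)/def2-SVP. Start with path 1, the chair at C7. C7-C5 has covered 38% of the way to its product bond order at the transition state of path 1, and O13-C2 has covered 67% of the way to its product bond order. On average the two forming and breaking bonds stand at 53% of their change in bond order, and the structure shows a synchronicity of 0.72 at the transition state of path 1. Then path 4, the boat at C4. C4-C5 has covered 36% of the way to its product bond order at the transition state of path 4, and O13-C2 has covered 70% of the way to its product bond order. On average the two forming and breaking bonds stand at 53% of their change in bond order, and the structure shows a synchronicity of 0.68 at the transition state of path 4. Next path 2, the boat at C7. C7-C5 has covered 35% of the way to its product bond order at the transition state of path 2, and O13-C2 has covered 71% of the way to its product bond order. On average the two forming and breaking bonds stand at 53% of their change in bond order, and the structure shows a synchronicity of 0.66 at the transition state of path 2. Finally path 3, the chair at C4. C4-C5 has covered 39% of the way to its product bond order at the transition state of path 3, and O13-C2 has covered 66% of the way to its product bond order. On average the two forming and breaking bonds stand at 53% of their change in bond order, and the structure shows a synchronicity of 0.74 at the transition state of path 3.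

Now the energies. Unless something else is named, an energy here is an electronic energy at ωB97M-V/def2-TZVP on geometries from B3LYP-D3(BJ)/def2-SVP in the gas phase, and a barrier is counted from the reactant at its lowest located minimum. How high does each transition state stand? In the calculation, in rising order of the barrier in electronic energy above the reactant at its lowest located minimum at ωB97M-V/def2-TZVP//B3LYP-D3(BJ)/def2-SVP in the gas phase: path 3, 38.0 kcal/mol, and path 1, 39.0 kcal/mol, about the same; path 4, 42.9 kcal/mol, and path 2, 43.6 kcal/mol, about the same. Look at paths 3 and 1 as a pair. The barrier in electronic energy above the reactant at its lowest located minimum at ωB97M-V/def2-TZVP//B3LYP-D3(BJ)/def2-SVP in the gas phase of path 1 and that of path 3 lie 0.9 kcal/mol apart, which counts as about the same. Path 3 and path 1 lie too close to name a winner. Set path 4 beside path 3, and the barrier in electronic energy above the reactant at its lowest located minimum at ωB97M-V/def2-TZVP//B3LYP-D3(BJ)/def2-SVP in the gas phase of path 4 lies 4.9 kcal/mol above that of path 3. Set path 2 in its place, and the barrier in electronic energy above the reactant at its lowest located minimum at ωB97M-V/def2-TZVP//B3LYP-D3(BJ)/def2-SVP in the gas phase of path 2 lies 5.6 kcal/mol above that of path 3. Across the four paths you have a range of 5.6 kcal/mol between the lowest and the highest value of the barrier in electronic energy above the reactant at its lowest located minimum at ωB97M-V/def2-TZVP//B3LYP-D3(BJ)/def2-SVP in the gas phase in the series. And the products, set against the reactant? In rising order of the reaction energy in electronic energy between the separate, relaxed molecules of the two sides at ωB97M-V/def2-TZVP//B3LYP-D3(BJ)/def2-SVP in the gas phase: path 1, 5.4 kcal/mol, and path 2, 5.4 kcal/mol, and path 3, 6.1 kcal/mol, and path 4, 6.1 kcal/mol, about the same.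

Back to the transition states, one question at a time. Which of the two changing bonds has come further? At the transition state of path 1, O13-C2 is further along than C7-C5, and at the transition state of path 4, C4-C5 is less advanced than O13-C2. O13-C2 is further along than C7-C5 at the transition state of path 2, and O13-C2 is further along than C4-C5 at the transition state of path 3. Where does each structure stand on the way from reactant to product? The transition state is central in all four paths.

The geometry optimisations carry barriers of their own, and you can set them beside those above. Path 1 has a 33.1 kcal/mol barrier in electronic energy above the reactant at its lowest located minimum at B3LYP-D3(BJ)/def2-SVP in the gas phase on path 1. Path 4 has a 36.0 kcal/mol barrier in electronic energy above the reactant at its lowest located minimum at B3LYP-D3(BJ)/def2-SVP in the gas phase on path 4. Path 2 has a 36.5 kcal/mol barrier in electronic energy above the reactant at its lowest located minimum at B3LYP-D3(BJ)/def2-SVP in the gas phase on path 2. Path 3 has a 32.2 kcal/mol barrier in electronic energy above the reactant at its lowest located minimum at B3LYP-D3(BJ)/def2-SVP in the gas phase on path 3.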